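The forecaster thought at once of the nitro group on the ring double bond. The step in view is `Fc1cccc([N:1]=[N+:6]=[N-:8])c1.O=[N+]([O-])[C:3]1=[CH:2]CCC1>>O=[N+]([O-])[C@:3]12CCC[C@H:2]1[N:8]=[N:6][N:1]2c1cccc(F)c1`. The step drawn here, read from left to right, is a 1,3-dipolar cycloaddition of an azide to an alkene. Partner A is `[N-:8]=[N+:6]=[N:1]c1cccc(F)c1`, which bears N1, N6 and N8, and partner B is `O=[N+]([O-])[C:3]1=[CH:2]CCC1`, which bears C2 and C3.

The drawing can be read atom by atom. N1 is the azide nitrogen joined to the aromatic ring, which carries a fluorine. N6 is the central nitrogen of the azide, with a formal positive charge, and N8 is its terminal nitrogen, with a formal negative charge. C3 bears the nitro group and C2 bears a hydrogen, and both belong to a five-membered carbon ring. The bonds N1-C3 and N8-C2 form. C3-C2 and N1-N6 each drop to a single bond as drawn, and N8-N6 is drawn double on both sides. The product therefore holds a new five-membered ring of N1, N6, N8, C2 and C3, fused to the carbon ring.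

The forecaster reasoned that the nitro group would drain electron density from the alkene. It reasoned that the carbon beta to the nitro group would be the more electrophilic end of the alkene, and that this carbon would be C2. The forecaster mistook the terminal nitrogen N8 for the nucleophilic end, which in an azide is the substituted nitrogen, here N1. The forecaster expected N8 to lead toward C2, while the aryl-bearing N1 would close onto C3. It expected both forming bonds to be still long at the transition state. The forecaster expected N8-C2 to be the shorter of the two. It reasoned that N1-C3 would be the longer one, reaching the nitro-bearing carbon. The forecaster concluded that the transition state would be central. On the energy, it reasoned that the azide would donate into the alkene. That donation should bring the barrier below that of an unactivated alkene. The forecaster judged that azide additions to activated alkenes would give the range for its figure.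

The calculation opens with the shape of the path. The path runs in one stage.

For the bond from N1 to the nitro-bearing carbon, the optimised structures have N1-C3 measuring 1.44 Å at the product end of the path and N1-C3 measuring 2.19 Å at the transition state. The forecast of 2.30 Å for N1-C3 came out 0.11 Å too long, which counts as a hit.

Attention moves to N8 and C2, where the computed path has N8-C2 measuring 1.47 Å at the product end of the path and N8-C2 measuring 2.03 Å at the transition state. The forecast of 2.10 Å for N8-C2 came out 0.07 Å too long, which counts as a hit. N8-C2 at the transition state, 2.03 Å, is shorter than N1-C3, 2.19 Å.

Lengths give way to the electronic description of the same structure. The bond orders are of Wiberg's kind, in the IAO basis and the charges are IAO charges, at B3LYP-D3(BJ)/def2-SVP. The saddle point carries a bond order of 0.28 for N1-C3 at the transition state and a bond order of 0.42 for N8-C2. The bonds of the two partners carry a bond order of 1.40 for N1-N6, a bond order of 1.42 for C3-C2 and a bond order of 2.07 for N8-N6. The pair of forming bonds has a synchronicity of 0.81 at the transition state. N1-C3 stands at 28% of its change in bond order at the transition state, and N8-C2 stands at 42% of its change in bond order. On average the two forming bonds stand at 35% of their change in bond order. The blind forecast that the transition state would be central does not hold: this is an early transition state.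

Energies remain. The setting, unless another is named: enthalpy, ωB97M-V/def2-TZVP//B3LYP-D3(BJ)/def2-SVP, the gas phase, with a barrier measured from the separated molecules. For the step as a whole, the calculation has a -31.6 kcal/mol reaction energy between the separate, relaxed molecules of the two sides, in enthalpy at ωB97M-V/def2-TZVP//B3LYP-D3(BJ)/def2-SVP in the gas phase. Reaching the saddle point takes 22.7 kcal/mol of electronic energy to distort partner A into its transition-state shape at B3LYP-D3(BJ)/def2-SVP in the gas phase. It also takes 8.2 kcal/mol of electronic energy to distort partner B into its transition-state shape at B3LYP-D3(BJ)/def2-SVP in the gas phase. Against these stands an electronic interaction energy of -22.3 kcal/mol between the two distorted partners at the transition state at B3LYP-D3(BJ)/def2-SVP in the gas phase. The climb appears in one form as an 8.7 kcal/mol barrier above the separated molecules, in electronic energy at B3LYP-D3(BJ)/def2-SVP in the gas phase. In its second form, the step has a 15.8 kcal/mol barrier above the separated molecules, in enthalpy at ωB97M-V/def2-TZVP//B3LYP-D3(BJ)/def2-SVP in the gas phase. The blind forecast of 19.0 kcal/mol for the barrier in enthalpy above the separated molecules at ωB97M-V/def2-TZVP//B3LYP-D3(BJ)/def2-SVP in the gas phase came out 3.2 kcal/mol too high.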